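`Fc1cc(F)cc([C:2]#[N+:5][S-:7])c1.CC(C)(C)[C:4]#[CH:9]`

The bonds to be made are C2-C4 and S7-C9, and the reaction as drawn is `Fc1cc(F)cc([C:2]#[N+:5][S-:7])c1.CC(C)(C)[C:4]#[CH:9]>>CC(C)(C)[c:4]1[c:2](-c2cc(F)cc(F)c2)[n:5][s:7][cH:9]1`. The step drawn here, read from left to right, is a 1,3-dipolar cycloaddition of a nitrile sulfide to an alkyne. The nitrile sulfide `Fc1cc(F)cc([C:2]#[N+:5][S-:7])c1` is a chain of three atoms, C2, N5 and S7: C2 is triple-bonded to N5, and N5 is singly bonded to S7, with a formal positive charge on N5 and a formal negative charge on S7. C2 also carries a phenyl ring with a fluorine at each of its two meta positions. The alkyne `[CH:9]#[C:4]C(C)(C)C` has its triple bond between C4 and C9; C4 carries a tert-butyl group and C9, the terminal carbon, carries one hydrogen. On the product side stands one molecule. The product `CC(C)(C)[c:4]1[cH:9][s:7][n:5][c:2]1-c1cc(F)cc(F)c1` is an isothiazole, a five-membered ring of three carbons, one nitrogen and one sulfur, with the nitrogen and the sulfur adjacent. C2-C4 forms between the nitrile carbon and the alkyne carbon bearing the tert-butyl group, which places the fluorinated phenyl ring and the tert-butyl group on neighbouring ring carbons. S7-C9 forms between the sulfur and the terminal alkyne carbon, and this bond closes the ring. C2-N5, a triple bond in the nitrile sulfide, and C4-C9, a triple bond in the alkyne, are ring bonds in the product, and no triple bond remains on the product side. The product is drawn with no formal charge on N5 or S7. The energies are electronic, in the gas phase; only the level of the energy changes: the geometries are those of B3LYP-D3(BJ)/def2-SVP; reaction energies are differences between the separate, relaxed molecules of the two sides. This step's reaction energy is -63.6 kcal/mol at B3LYP/def2-SVP and -75.1 kcal/mol at B3LYP-D3(BJ)/def2-SVP; the shift is -11.5 kcal/mol. Within the class, over 396 counted steps, the median shift is -8.8 kcal/mol and eight of ten fall between -10.6 kcal/mol and -7.0 kcal/mol; this step, one of those counted, lies under that span. With a further step of this class in hand, its reaction energy at B3LYP/def2-SVP less 8.8 kcal/mol stands for the one at B3LYP-D3(BJ)/def2-SVP, allowing 1.8 kcal/mol, as far as that span reaches from the median; the margin is on the shift between the two levels alone, not on how accurate either level is. This step by the rule: -63.6 kcal/mol less 8.8 kcal/mol comes to -72.4 kcal/mol, against -75.1 kcal/mol at B3LYP-D3(BJ)/def2-SVP; 2.7 kcal/mol apart, outside the margin. B3LYP-D3(BJ)/def2-SVP puts this step's reaction energy too high: on the same geometries ωB97M-V/def2-TZVP gives -83.3 kcal/mol.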